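The bonds to make and break can be read off the drawing: `COC(=O)C[C:9](=[CH2:4])[C:3](C(=O)OC)=[N+:6]=[N-:5]>>COC(=O)C[C:9]1=[C:3](C(=O)OC)[N:6]=[N:5][CH2:4]1`. C4-N5 forms, and it is the one new bond of the step: it joins the methylene end of the alkene to the outer nitrogen of the diazo group. C3-N6 and C4-C9 drop to single bonds and C9-C3 rises to a double bond, so the carbon-carbon double bond moves one position along the chain. Nothing is lost from the molecule and no partner comes in: one molecule closes on itself, and reactant and product have the same atoms.

Look at the reactant atom by atom. C3 carries an ester group and the diazo group, and it is bonded to C9. C9 carries a side chain, a methylene with a second ester group on it, and it holds the double bond to C4. C4 is a bare methylene end with two hydrogens. In the diazo group N6 stands next to C3 and bears the formal plus charge, and N5 stands at the outer end and bears the formal minus charge.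

Walk along the chain from C4 through C9, C3 and N6 to N5 and you count five atoms, so linking its ends gives a ring of five atoms. In the product that ring holds a double bond between C3 and C9, a double bond between N6 and N5, and C4 as a ring methylene bonded to N5 and C9. The formal charges of the diazo group are gone, and the product is drawn neutral. Both ester groups come through unchanged: one stays on C3, the other stays on the side chain at C9.

How high is the barrier to this closure? Energies are electronic, at B3LYP-D3(BJ)/def2-SVP; the barrier is counted from the minimum at the reactant end of the path; each number in a solvent rests on single points at the gas-phase geometries and is set against the gas phase; 0.5 kcal/mol or less counts as about the same. In the calculation, this ring closure has a barrier of 27.4 kcal/mol in the gas phase. Acetonitrile lowers the barrier by 0.9 kcal/mol in the conductor-like model and lowers it by 1.6 kcal/mol in SMD. Toluene lowers the barrier by 0.5 kcal/mol in the conductor-like model and lowers it by 0.9 kcal/mol in SMD: the first counts as about the same as in the gas phase. In the conductor-like model the barrier comes out about the same in acetonitrile and in toluene: 0.4 kcal/mol apart. Charges are IAO charges. The labelled atoms are the diazo carbon C3, the diazo nitrogens N6 and N5, the alkene carbon C9 and its methylene end C4, and at them C4-N5 forms, C3-N6 and C4-C9 drop to single bonds and C9-C3 rises to a double bond. At the transition state the labelled atoms bear 0.20 e less charge, signs aside, than at the reactant end of the path. In every 100 steps computed alike whose labelled atoms bear over 0.10 e less charge, signs aside, at the transition state, acetonitrile in the conductor-like model lowers the barrier in 31, raises it in 34 and leaves it about the same in 35: this step belongs to the 31 with the lower barrier; in SMD acetonitrile lowers this step's barrier.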